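What has to happen for one molecule to split into two in `C[CH2:8][C:6](=O)[C@H:4](C)[CH:1]=O>>C[CH:4]=[C:6]=O.C[CH2:8][CH:1]=O`, and how high is the barrier?

A carbon-carbon bond forms, two carbon-carbon bonds break and a carbon-carbon single bond becomes a double bond: this step and the other members of its class, steps that start from one molecule, taken from two public data sets and computed anew, share this pattern of bonds. For the class it counts which bonds change and which of them share an atom, nothing else in the molecule; no member has more than 10 non-hydrogen atoms.

Let us name the bonds by their labels. C8-C1 forms, C4-C1 breaks, C8-C6 breaks, and C4-C6 rises to a double bond. The reactant `C[CH2:8][C:6](=O)[C@H:4](C)[CH:1]=O` is an open chain that carries an aldehyde group and a ketone group. C1 is the aldehyde carbon, and it bears one hydrogen and its oxygen. C6 is the ketone carbon, and it bears its oxygen. C4 stands between these two carbons and bears one hydrogen and a methyl group, which makes it the one stereocentre of the molecule. C8 is the methylene carbon of the ethyl group on C6, and it bears two hydrogens and a methyl group. At the saddle point, the reacting atoms C1, C4, C6 and C8 form a ring of four atoms. Two molecules come out of the step. One is methylketene, `C[CH:4]=[C:6]=O`, with its new C4-C6 double bond, and C4 is no longer a stereocentre. The other is propanal, `C[CH2:8][CH:1]=O`, whose new C8-C1 bond puts the ethyl group on the aldehyde carbon.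

In this class one molecule passes through the saddle point; level, geometries and harmonic frequencies: B3LYP-D3(BJ)/def2-SVP, gas phase; both barriers count from the minimum at the reactant end of the path. No vibration is ever at rest; what all of them keep at absolute zero is the zero-point energy, and its change enters the barrier. This step has an electronic barrier of 85.2 kcal/mol; with zero-point energy it stands at 82.7 kcal/mol: a correction of -2.5 kcal/mol. In the 406 steps counted for this class the median correction is -2.8 kcal/mol, four in five from -3.8 kcal/mol to -2.0 kcal/mol; this step's correction lies inside that range. An estimate for a further step of the class: its electronic barrier with 2.8 kcal/mol taken off, give or take 1.0 kcal/mol; at least four counted steps in five bear that out. Tried on this step: 85.2 kcal/mol with 2.8 kcal/mol taken off comes to 82.4 kcal/mol; the calculation gives 82.7 kcal/mol: 0.3 kcal/mol off, inside the margin.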